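`CC(C)C/[CH:4]=[CH:1]/[CH2:9][SiH:5](C)C>>CC(C)C[C@H:4]([CH:1]=[CH2:9])[SiH:5](C)C`

`C[SiH:5](C)[CH2:9]/[CH:1]=[CH:4]/c1ccc(F)cc1>>C[SiH:5](C)[C@@H:4](c1ccc(F)cc1)[CH:1]=[CH2:9]`

The two reactions shown share their class: either one, taken from left to right as drawn, is a 1,3-silyl shift of an allylsilane.

The isobutyl member and the 4-fluorophenyl member differ in one group, the one on C4: isobutyl in the one, 4-fluorophenyl in the other. On the left-hand side of both reactions stands a chain of three carbons, C9, C1 and C4, with a double bond between C1 and C4 and with Si5, a silicon atom bearing one hydrogen and two methyl groups, on the methylene carbon C9. On the right-hand side stands an isomer in which C4 bears Si5 and a terminal vinyl group made of C1 and C9. The right-hand side has the Si5-C4 bond, which the left-hand side lacks, and the Si5-C9 bond is gone. C9-C1 rises to a double bond, and C1-C4 drops to a single bond. The changed group is bonded to C4 on each side, directly on an atom whose bonds change: a doubly bonded carbon on the left-hand side, a saturated stereocentre on the right-hand side. In the isobutyl member a methylene carbon of the group is the atom on C4. In the 4-fluorophenyl member a ring carbon is the atom on C4, and the fluorine stands on the ring carbon opposite it.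

Reactants and products keep the structures optimised at B3LYP-D3(BJ)/def2-SVP, at whichever level their energy is computed; reaction energies are ranked with their signs, the more negative being the lower, and not ranked at 1.0 kcal/mol or less apart; only the level changes; the reaction energies stay electronic and in the gas phase; right-hand side less left-hand side, taken between the reactant and the product, each at its lowest located minimum: that is either member's reaction energy.

At B3LYP-D3(BJ)/def2-SVP the isobutyl member shows a reaction energy of 3.2 kcal/mol, the 4-fluorophenyl member one of 5.6 kcal/mol: a difference of 2.4 kcal/mol, and the isobutyl member lies lower.

The reaction energies at ωB97M-V/def2-TZVP are 2.6 kcal/mol (the isobutyl member) and 3.8 kcal/mol (the 4-fluorophenyl member): the isobutyl member is lower in reaction energy by 1.2 kcal/mol.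

Subtracting the isobutyl member's reaction energy from the 4-fluorophenyl member's gives the energy of a formal exchange: the 4-fluorophenyl member's reaction forwards, the isobutyl member's backwards.

Between B3LYP-D3(BJ)/def2-SVP and ωB97M-V/def2-TZVP the shifts in reaction energy are -0.6 kcal/mol for the isobutyl member, -1.8 kcal/mol for the 4-fluorophenyl member; the difference between the two changes by 1.2 kcal/mol, from +2.4 kcal/mol to +1.2 kcal/mol.

For this class the count runs over 245 pairs, which draw on 186 reactions: the median shift of a reaction energy is 0.8 kcal/mol in size, the median change of a difference 0.6 kcal/mol; eight in ten differences change by 1.6 kcal/mol or less; a lower member can be named at B3LYP-D3(BJ)/def2-SVP in 137 pairs: at ωB97M-V/def2-TZVP the same member is lower in 94, the other in none, and the call is too close in 43; this pair is part of that count.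

Given a further pair from this class, the difference at B3LYP-D3(BJ)/def2-SVP is kept as the estimate at ωB97M-V/def2-TZVP, with 1.6 kcal/mol either way covering eight cases out of ten; in 94 of the 137 ranked pairs the lower member stays the same; single reaction energies are shifted more, but less than twice as much: 0.8 kcal/mol against 0.6 kcal/mol in the median; agreement between the two settings is counted; the accuracy of either level is a separate matter.

This pair: a change of 1.2 kcal/mol in the difference, within the 1.6 kcal/mol that covers eight pairs in ten; the ranking is the same both times: the isobutyl member lies lower at B3LYP-D3(BJ)/def2-SVP and at ωB97M-V/def2-TZVP.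

How often such an estimate holds was counted on some computed cases of the class; for further cases it may hold less often.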